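`COC(=O)[C:6]1=[CH:4][CH:5]=[CH:9][C@H:2]1[SiH3:8]`

The question is how far along its path the saddle point of this step lies, how that goes with the reaction energy, and whether the step goes with its class.

In the reactant, C2 carries the silyl group, whose silicon is Si8, and one hydrogen. C2 is the one ring carbon with four single bonds, and it has four different substituents. Next to it stands C6, which carries the methyl ester group and no hydrogen. The other ring neighbour of C2 is C9, which carries one hydrogen. C4 and C5 also carry one hydrogen each, and no other group. The ring of the reactant has five carbon atoms, and its two double bonds are drawn between C6 and C4 and between C5 and C9. The reaction as drawn is `COC(=O)[C:6]1=[CH:4][CH:5]=[CH:9][C@H:2]1[SiH3:8]>>COC(=O)[C@:6]1([SiH3:8])[CH:4]=[CH:5][CH:9]=[CH:2]1`.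

The step drawn here, read from left to right, is a [1,5]-sigmatropic shift of a silyl group around a cyclopentadiene ring.

Reading the two structures side by side, Si8 leaves C2 and goes to C6, the ring neighbour that holds the ester group. Si8-C6 forms. Si8-C2 breaks. The silicon keeps its three hydrogens throughout, and the ester group stays on C6 as drawn. The ring bonds change with the silyl group. C2-C9 rises to a double bond. C4-C5 rises to a double bond. C6-C4 drops to a single bond. C5-C9 drops to a single bond.

The ring of the product again has five carbon atoms, and its two double bonds are now drawn between C4 and C5 and between C9 and C2. In the product, C6 has four single bonds and carries the silyl group and the ester group side by side, with C4 and C2 as its ring neighbours. C2 keeps its one hydrogen and is now a carbon of a double bond. C6 thus starts as a carbon of a double bond and ends as the one ring carbon with four single bonds, the place that C2 held in the reactant.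

Counted from the minimum at the reactant end of the path, the energies are electronic, at B3LYP-D3(BJ)/def2-SVP in the gas phase; how far a bond has come is measured by the share made of its change in Wiberg bond order from end to end of the path. The step has a barrier of 16.0 kcal/mol and a reaction energy of +6.6 kcal/mol. At the saddle point Si8-C6 measures 2.15 Å (bond order 0.42) and Si8-C2 measures 2.19 Å (bond order 0.39). 54%: so far, on the mean, the two forming and breaking bonds have come at the saddle point; over 152 steps of the class, computed alike, the median is 51%, and the middle eight tenths run from 49% to 54%: this step lies at the upper edge of that span, within a point of its end. Of these steps the half with a reaction energy of +1.4 kcal/mol or under has its saddle points at a median of 50%, the other half at 52%: in this class the bonds have come less far at the saddle points of the steps with the lower reaction energies; this step is of the half with the higher reaction energies. Three classes, computed alike and ordered by their median reaction energies, each with that median and, behind it, the median of how far the bonds have come at its saddle points: a Diels-Alder reaction, 3,848 steps: -34.9 kcal/mol, 35%; a four-electron ring opening of a 2H-oxete, 209 steps: -27.6 kcal/mol, 48%; this step's class, 152 steps: +1.4 kcal/mol, 51%. On a next step of this step's class allow for 3 points to either side of the class's median: eight of ten or more of its steps lie within that; less far the lower that next step's reaction energy.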